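`CC(=O)[C:8]#[N+:4][O-:1].Fc1ccc([C:5]#[CH:9])cc1`

Bonds to make, by label: C8-C9 and O1-C5, in `CC(=O)[C:8]#[N+:4][O-:1].Fc1ccc([C:5]#[CH:9])cc1>>CC(=O)[c:8]1[n:4][o:1][c:5](-c2ccc(F)cc2)[cH:9]1`. The step drawn here, read from left to right, is a 1,3-dipolar cycloaddition of a nitrile oxide to an alkyne.

Left side, two molecules. One is a nitrile oxide with an acetyl group on its carbon: the carbonyl carbon of the acetyl group is bonded to C8, C8 is triple-bonded to N4, and N4 is bonded to O1. N4 has a formal plus charge and O1 a formal minus charge. The other is para-fluorophenylacetylene, a terminal alkyne: C5 and C9 share the triple bond, C5 carries the benzene ring, with fluorine para to that link, and C9 carries one hydrogen.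

Right side, one molecule, neutral, with no formal charges left: an isoxazole, a five-membered ring holding one oxygen and one nitrogen, directly bonded to each other. C8 and O1 are the two ends of the three-atom chain, and each takes one alkyne carbon. The new C8-C9 bond joins the nitrile oxide carbon to the carbon with the hydrogen. The new O1-C5 bond joins the oxygen to the carbon with the aryl ring.

Nothing is gone outright. C8-N4 and C9-C5 are triple bonds on the left, and on the right each is a bond of the ring. In the product the acetyl group stands on C8, next to N4, the fluorophenyl group stands on C5, next to O1, and C9 with its hydrogen lies between C8 and C5.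

The energies are electronic, in the gas phase; reaction energies are differences between the separate, relaxed molecules of the two sides; both levels are run on one set of geometries, from B3LYP-D3(BJ)/def2-SVP. For this step the calculation gives a reaction energy of -85.6 kcal/mol at M06-2X/def2-TZVP and of -89.5 kcal/mol at ωB97M-V/def2-TZVP: a shift of -3.9 kcal/mol. Over 231 counted steps of this class, the median shift is -4.8 kcal/mol and eight of ten fall between -5.4 kcal/mol and -3.9 kcal/mol; this step, one of those counted, lies at the upper end of that span. As to a further step of the class, the reaction energy at ωB97M-V/def2-TZVP is estimated as the one at M06-2X/def2-TZVP less 4.8 kcal/mol, allowing 0.9 kcal/mol (how far that span reaches from its median); it is the shift's spread that the margin measures: how near either level comes to the true value is another matter. For this step the rule yields -85.6 kcal/mol less 4.8 kcal/mol, that is -90.4 kcal/mol; the calculation at ωB97M-V/def2-TZVP has -89.5 kcal/mol; the difference, 0.9 kcal/mol, is inside the margin.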